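`O=CC[N:7]1CCCC1.CC(=O)[CH2:4][Br:6]`

N7 has three carbon neighbours in `O=CC[N:7]1CCCC1`: two belong to a ring, and the third is a methylene that bears an aldehyde group. In `CC(=O)[CH2:4][Br:6]`, C4 is a methylene between a ketone carbonyl and Br6. The reaction as drawn is `O=CC[N:7]1CCCC1.CC(=O)[CH2:4][Br:6]>>CC(=O)[CH2:4][N+:7]1(CC=O)CCCC1.[Br-:6]`. N7-C4 forms and C4-Br6 breaks. The amine nitrogen ends with four carbon neighbours and a positive charge, and the bromine leaves as bromide.

As drawn, from left to right, this step is a Menshutkin reaction (an amine with an alkyl halide).

What should happen at C4? From the structures one would expect a single bimolecular displacement, with N7 attacking C4 as bromide departs. The forecaster pictured one transition state and a single smooth stage from one end of the path to the other. The forecaster reasoned that C4-Br6 should stretch before N7-C4 shortens, because the medium would have to stabilise the departing anion before the new bond develops. The transition state was expected to be central.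

The forecaster judged the barrier from the two partners. The forecaster thought the aldehyde-bearing chain should draw some density from N7 while the cyclic backbone would keep its lone pair accessible. The forecaster argued that C4 should be activated by its carbonyl and that bromide should be a good leaving group.

Now to the calculation. Unless something else is named, an energy here is an electronic energy at B3LYP-D3(BJ)/ma-def2-SVP (with p functions on hydrogen) in a conductor-like polarizable continuum model of acetonitrile, and a barrier is counted from the complex of the two partners; the geometries were optimised in that medium too. By bond order is meant the Wiberg bond order in the IAO basis, by charge the IAO charge.

The atoms to watch on the climb are N7, C4 and Br6. 24% into the stretch of the path in which the bonds change, the electronic energy at B3LYP-D3(BJ)/ma-def2-SVP (with p functions on hydrogen) in a conductor-like polarizable continuum model of acetonitrile stands at 6.0 kcal/mol above the complex of the two partners; N7-C4 is 2.37 Å long (bond order 0.17), C4-Br6 is 2.26 Å long (0.67).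

How many stages does the path have? The blind forecast that the path would run in one stage holds: the path has a single stage.

Where on the path does the transition state lie? The transition state lies at 38% of the stretch of the path in which the bonds change. The blind forecast that the transition state would be central does not hold: the two forming and breaking bonds have made 38% of their change in bond order at the transition state, on average: by that measure (under 40% early, over 60% late) it is early; where it lies on the way, in per cent of the stretch, is another measure.

Do the two bonds change together or one after the other? The blind forecast that C4-Br6 would change before N7-C4 along the path has the numbers leaning for it: the bond orders put C4-Br6 ahead, though the lead is not large enough on every measure for a firm call.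

How high is the barrier? The calculation gives a 12.6 kcal/mol barrier in electronic energy above the complex of the two partners at ωB97M-V/def2-TZVP//B3LYP-D3(BJ)/ma-def2-SVP (with p functions on hydrogen) in a conductor-like polarizable continuum model of acetonitrile. Beside it stands a 7.2 kcal/mol barrier in electronic energy above the complex of the two partners at B3LYP-D3(BJ)/ma-def2-SVP (with p functions on hydrogen) in a conductor-like polarizable continuum model of acetonitrile. The blind forecast of 16.0 kcal/mol for the barrier in electronic energy above the complex of the two partners at B3LYP-D3(BJ)/ma-def2-SVP (with p functions on hydrogen) in a conductor-like polarizable continuum model of acetonitrile lies 8.8 kcal/mol over the calculated value.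

Further along the path, the same three atoms are the ones to read. 73% into the stretch of the path in which the bonds change, the electronic energy at B3LYP-D3(BJ)/ma-def2-SVP (with p functions on hydrogen) in a conductor-like polarizable continuum model of acetonitrile stands at 2.3 kcal/mol below the complex of the two partners; N7-C4 is 1.86 Å long (bond order 0.68), C4-Br6 is 2.71 Å long (0.15).

The point at 73% of that stretch is not the path's end: its energy stands 21.0 kcal/mol above the minimum at the product end of the path. The whole path carries a reaction energy in electronic energy between the minima at the two ends of the path at B3LYP-D3(BJ)/ma-def2-SVP (with p functions on hydrogen) in a conductor-like polarizable continuum model of acetonitrile that comes to -23.3 kcal/mol.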